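In `c1ccc([C:1]#[N+:9][S-:3])cc1` a phenyl ring sits on C1, and C1 is joined by a triple bond to N9, which carries S3. N9 bears the formal positive charge and S3 the formal negative one. In `C[C:7](C)=[CH2:6]` two methyl groups sit on C7, and the other alkene carbon, C6, is a methylene end. The step as drawn is `c1ccc([C:1]#[N+:9][S-:3])cc1.C[C:7](C)=[CH2:6]>>C[C:7]1(C)[S:3][N:9]=[C:1](c2ccccc2)[CH2:6]1`.

As drawn, from left to right, this step is a 1,3-dipolar cycloaddition of a nitrile sulfide to an alkene.

Two bonds form, C1-C6 and S3-C7, and they close a five-membered ring of C7, S3, N9, C1 and C6 in the product `C[C:7]1(C)[CH2:6][C:1](c2ccccc2)=[N:9][S:3]1`. C6-C7 drops to a single bond. C1-N9, drawn triple on the left, stands double on the right.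

The saddle point and the minima on both sides were optimised at B3LYP-D3(BJ)/def2-SVP, and every other level in this account is a single point on those structures. How high is the barrier at the geometry's own level, and how much energy does the step release? Unless the sentence names something else, read every energy as electronic energy at B3LYP-D3(BJ)/def2-SVP in the gas phase and every barrier as measured from the separated molecules. The calculation finds a barrier of 6.3 kcal/mol at B3LYP-D3(BJ)/def2-SVP in the gas phase, in electronic energy, above the separated molecules. For the whole step it has a -43.5 kcal/mol reaction energy at B3LYP-D3(BJ)/def2-SVP in the gas phase, in electronic energy, between the separate, relaxed molecules of the two sides.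

What part does the dispersion term play in that barrier? A single point at B3LYP/def2-SVP yields a barrier of 15.1 kcal/mol at B3LYP/def2-SVP//B3LYP-D3(BJ)/def2-SVP in the gas phase, in electronic energy, above the separated molecules. The whole step comes out there with a -34.0 kcal/mol reaction energy at B3LYP/def2-SVP//B3LYP-D3(BJ)/def2-SVP in the gas phase, in electronic energy, between the separate, relaxed molecules of the two sides. At B3LYP-D3(BJ)/def2-SVP, in electronic energy, the D3(BJ) dispersion term lowers the barrier, counted from the separated molecules, by 8.8 kcal/mol.

Three further levels differ from the geometry's own in both functional and basis set. What does each give for the same saddle point?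

The single point at PBE0-D3(BJ)/def2-TZVP comes first, with a barrier of 8.3 kcal/mol at PBE0-D3(BJ)/def2-TZVP//B3LYP-D3(BJ)/def2-SVP in the gas phase, in electronic energy, above the separated molecules. The step as a whole then shows a -50.3 kcal/mol reaction energy at PBE0-D3(BJ)/def2-TZVP//B3LYP-D3(BJ)/def2-SVP in the gas phase, in electronic energy, between the separate, relaxed molecules of the two sides. Going from B3LYP-D3(BJ)/def2-SVP to PBE0-D3(BJ)/def2-TZVP//B3LYP-D3(BJ)/def2-SVP, in electronic energy in the gas phase, raises the barrier, counted from the separated molecules, by 2.0 kcal/mol.

And at M06-2X/6-311+G(d,p)? The same structures carry a barrier of 11.4 kcal/mol at M06-2X/6-311+G(d,p)//B3LYP-D3(BJ)/def2-SVP in the gas phase, in electronic energy, above the separated molecules. Between the two sides of the step stands a -46.6 kcal/mol reaction energy at M06-2X/6-311+G(d,p)//B3LYP-D3(BJ)/def2-SVP in the gas phase, in electronic energy, between the separate, relaxed molecules of the two sides. Going from B3LYP-D3(BJ)/def2-SVP to M06-2X/6-311+G(d,p)//B3LYP-D3(BJ)/def2-SVP, in electronic energy in the gas phase, raises the barrier, counted from the separated molecules, by 5.1 kcal/mol.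

The remaining level is ωB97X-D/def2-TZVP. Its single point on the saddle point gives a barrier of 13.1 kcal/mol at ωB97X-D/def2-TZVP//B3LYP-D3(BJ)/def2-SVP in the gas phase, in electronic energy, above the separated molecules. For the two sides of the step the computed value is a -47.1 kcal/mol reaction energy at ωB97X-D/def2-TZVP//B3LYP-D3(BJ)/def2-SVP in the gas phase, in electronic energy, between the separate, relaxed molecules of the two sides. Going from B3LYP-D3(BJ)/def2-SVP to ωB97X-D/def2-TZVP//B3LYP-D3(BJ)/def2-SVP, in electronic energy in the gas phase, raises the barrier, counted from the separated molecules, by 6.8 kcal/mol.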